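I start with the drawing: `CC(=O)O/[C:1](=[CH:5]/[O:9][C:6](C)=O)[C:2](C)=[O:7]>>CC(=O)O/[C:1]([CH:5]=[O:9])=[C:2](\C)[O:7][C:6](C)=O`. C5 carries one hydrogen and O9. O9 carries the acetyl carbon C6. C1 carries an acetoxy group and is double-bonded to C5. C2 carries a methyl group and is double-bonded to the ketone oxygen O7. That is my whole inventory.

The step drawn here, read from left to right, is a 1,5-shift of an acyl group between the two oxygens of an enol ester of a 1,3-dicarbonyl compound.

Now the bonds, one at a time. O7-C6 forms. O9-C6 breaks. C5-O9 rises to a double bond, and C2-C1 rises to a double bond. O7-C2 drops to a single bond, and C1-C5 drops to a single bond. O9 ends as an aldehyde oxygen.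

How hard should that be? The forecaster mistook O7 for a good nucleophile, though a neutral ketone oxygen is a weak one. It thought that C6 was only a moderate electrophile. It argued that a full carbonyl had to be disrupted. It expected partial charge to gather on two oxygens and C6 with no solvent to stabilize it. The forecaster judged the barrier from these points.

And the balance of the step? The forecaster reasoned that trading a ketone carbonyl for an aldehyde carbonyl should cost energy. It expected the tetrasubstituted alkene of the product to pay part of that back. The forecaster concluded that the product should end slightly above the reactant.

Now I need an energy. Barriers are counted from the reactant at its lowest located minimum; unless something else is named they are given in electronic energy, in the gas phase, at ωB97M-V/def2-TZVP//B3LYP-D3(BJ)/def2-SVP.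

I begin with the bare electronic energy, and the calculation gives a 19.6 kcal/mol barrier in electronic energy above the reactant at its lowest located minimum at ωB97M-V/def2-TZVP//B3LYP-D3(BJ)/def2-SVP in the gas phase. The blind forecast of 30.0 kcal/mol for the barrier in electronic energy above the reactant at its lowest located minimum at ωB97M-V/def2-TZVP//B3LYP-D3(BJ)/def2-SVP in the gas phase came out 10.4 kcal/mol too high.

I go on to the next kind of energy. With zero-point energy added, I write down an 18.9 kcal/mol barrier in electronic energy with zero-point energy above the reactant at its lowest located minimum at ωB97M-V/def2-TZVP//B3LYP-D3(BJ)/def2-SVP in the gas phase. Enthalpy is my next stop, and there I have an 18.4 kcal/mol barrier in enthalpy above the reactant at its lowest located minimum at ωB97M-V/def2-TZVP//B3LYP-D3(BJ)/def2-SVP in the gas phase. Free energy comes after that, with a 20.3 kcal/mol barrier in free energy (harmonic, 1 atm) above the reactant at its lowest located minimum at ωB97M-V/def2-TZVP//B3LYP-D3(BJ)/def2-SVP in the gas phase. I treat the low modes differently and note a 19.8 kcal/mol barrier in free energy (low modes after Grimme, 1 atm) above the reactant at its lowest located minimum at ωB97M-V/def2-TZVP//B3LYP-D3(BJ)/def2-SVP in the gas phase.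

One term needs a definition. The standard state of a free energy for a dissolved species is the fixed concentration to which that free energy is referred. I switch to it and note a 20.3 kcal/mol barrier in free energy (harmonic, 1 M) above the reactant at its lowest located minimum at ωB97M-V/def2-TZVP//B3LYP-D3(BJ)/def2-SVP in the gas phase. The low-mode treatment then gives a 19.8 kcal/mol barrier in free energy (low modes after Grimme, 1 M) above the reactant at its lowest located minimum at ωB97M-V/def2-TZVP//B3LYP-D3(BJ)/def2-SVP in the gas phase.

Where does the count start? The minimum at the reactant end of the path is a starting point of its own. From there I count a 16.5 kcal/mol barrier in electronic energy above the minimum at the reactant end of the path at ωB97M-V/def2-TZVP//B3LYP-D3(BJ)/def2-SVP in the gas phase.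

Now I look at where the step leads. The path ends with a reaction energy in electronic energy between the minima at the two ends of the path at ωB97M-V/def2-TZVP//B3LYP-D3(BJ)/def2-SVP in the gas phase that comes to 0.3 kcal/mol. Beside it I set a reaction energy in electronic energy between the minima at the two ends of the path at B3LYP-D3(BJ)/def2-SVP in the gas phase that comes to -0.1 kcal/mol. The relaxed molecules give a reaction energy in electronic energy between the separate, relaxed molecules of the two sides at ωB97M-V/def2-TZVP//B3LYP-D3(BJ)/def2-SVP in the gas phase that comes to 2.7 kcal/mol. The blind forecast of 3.0 kcal/mol for the reaction energy in electronic energy between the separate, relaxed molecules of the two sides at ωB97M-V/def2-TZVP//B3LYP-D3(BJ)/def2-SVP in the gas phase came out 0.3 kcal/mol too high, which counts as a hit.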